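`Cl[C:4]#[N+:9][O-:7].CC(C)OC(=O)[CH:3]=[CH2:6]`

Two bonds have to be made here: C4-C3 forms and O7-C6 forms. The partners are `Cl[C:4]#[N+:9][O-:7]`, a linear three-atom unit with chlorine on C4 and a formal negative charge on O7, and the acrylate `CC(C)OC(=O)[CH:3]=[CH2:6]`, whose ester group stands on C3 while C6 is the methylene end. In the product `CC(C)OC(=O)[C@H:3]1[C:4](Cl)=[N:9][O:7][CH2:6]1` the atoms C3, C4, N9, O7 and C6 make up a five-membered ring. To get there, C4-N9 drops to a double bond and C3-C6 drops to a single bond. The chlorine stays on C4 and the isopropyl ester stays on C3, so in the product these two substituents stand on neighbouring ring carbons.

That leaves several things open for somebody who only has the drawings. How high is the climb? Where on the way does the top lie? How far have the two new bonds come at the top? And does the whole change happen in one go, or is there a halt in between?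

Some conventions are needed to follow the path. For the energies, unless something else is named, an energy here is an electronic energy at B3LYP-D3(BJ)/def2-SVP in the gas phase, and a barrier is counted from the complex of the two partners. For the bonds, bond orders are Wiberg bond orders in the IAO basis.

Start at the reactant end and look at the two gaps that must close, the carbon-carbon one and the oxygen-carbon one. In the calculation, at 2% of the stretch of the path in which the bonds change the electronic energy at B3LYP-D3(BJ)/def2-SVP in the gas phase is 4.5 kcal/mol above the complex of the two partners, with C4-C3 at 2.67 Å (bond order 0.05), O7-C6 at 2.57 Å (0.07).

The next thing to look for is the top of the hill. According to the computed path, the transition state comes at 33% of the stretch of the path in which the bonds change. The reacting atoms form a ring of five atoms there, with the acrylate in its s-cis shape. The same two gaps are the thing to inspect at this place: at 33% of the stretch of the path in which the bonds change the electronic energy at B3LYP-D3(BJ)/def2-SVP in the gas phase is 8.6 kcal/mol above the complex of the two partners, with C4-C3 at 2.32 Å (bond order 0.23), O7-C6 at 2.28 Å (0.23). As for which of the two has come further, O7-C6 and C4-C3 are about equally far along at the transition state. On the position of the top, judged by how far the bond changes have come, the transition state is early.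

How high is it, then? The climb comes out as a barrier of 8.6 kcal/mol in electronic energy above the complex of the two partners at B3LYP-D3(BJ)/def2-SVP in the gas phase. A second functional on the same geometries gives a barrier of 11.5 kcal/mol in electronic energy above the complex of the two partners at ωB97M-V/def2-TZVP//B3LYP-D3(BJ)/def2-SVP in the gas phase.

Past the top, the question is whether the path makes a halt. The calculation finds that along the path the bonds change in one stage. The midpoints of the two new bonds can be read off the path as well: C4-C3 is half changed at 53% of the stretch of the path in which the bonds change, and O7-C6 is half changed at 54% of that stretch.

What remains is the product end, where the ring is closed and the two gaps have become ring bonds. Look once again at their lengths and at the energy: at 98% of the stretch of the path in which the bonds change the electronic energy at B3LYP-D3(BJ)/def2-SVP in the gas phase is 36.3 kcal/mol below the complex of the two partners, with C4-C3 at 1.61 Å (bond order 0.92), O7-C6 at 1.59 Å (0.86).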